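`C1CC1[C:1]([CH:7]=[CH2:6])=[CH2:5].O=C[C:9](Br)=[CH2:2]`

Student: How does the barrier of this cycloaddition differ from one level of theory to the next?

Tutor: Start with the ring in which the bonds change. At the saddle point the reacting atoms C1, C5, C2, C9, C6 and C7 form a ring of six atoms. The diene `C1CC1[C:1]([CH:7]=[CH2:6])=[CH2:5]` carries a cyclopropyl group on C1 and takes part in its s-cis form. The alkene `O=C[C:9](Br)=[CH2:2]` carries bromine and the aldehyde group on C9, and the approach is exo. Two bonds form, C6-C9 and C5-C2. C7-C1 rises to a double bond. C6-C7 drops to a single bond, C1-C5 drops to a single bond, and C9-C2 drops to a single bond. The product is `O=C[C@]1(Br)CC=C(C2CC2)CC1`, a cyclohexene with bromine and the aldehyde group on one ring carbon.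

The saddle point and the minima on both sides were optimised at B3LYP-D3(BJ)/def2-SVP, and every other level is a single point on those structures. What does each of the other levels do to the barrier, and how high is the barrier at each?

An energy needs its convention, and here barriers are counted from the separated molecules; unless something else is named they are given in electronic energy, in the gas phase, at B3LYP-D3(BJ)/def2-SVP.

Now the shifts, one level after another. In electronic energy in the gas phase, the change from B3LYP-D3(BJ)/def2-SVP to B3LYP/def2-SVP//B3LYP-D3(BJ)/def2-SVP raises the barrier, counted from the separated molecules, by 10.1 kcal/mol. Next, in electronic energy in the gas phase, the change from B3LYP-D3(BJ)/def2-SVP to PBE0-D3(BJ)/def2-SVP//B3LYP-D3(BJ)/def2-SVP lowers the barrier, counted from the separated molecules, by 1.6 kcal/mol. For the third level, in electronic energy in the gas phase, the change from B3LYP-D3(BJ)/def2-SVP to ωB97X-D/def2-SVP//B3LYP-D3(BJ)/def2-SVP raises the barrier, counted from the separated molecules, by 4.6 kcal/mol. With the other basis set, in electronic energy in the gas phase, the change from B3LYP-D3(BJ)/def2-SVP to ωB97X-D/def2-TZVP//B3LYP-D3(BJ)/def2-SVP raises the barrier, counted from the separated molecules, by 7.9 kcal/mol. Finally, in electronic energy in the gas phase, the change from B3LYP-D3(BJ)/def2-SVP to M06-2X/def2-TZVP//B3LYP-D3(BJ)/def2-SVP raises the barrier, counted from the separated molecules, by 7.2 kcal/mol.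

Then the barriers themselves, in the same order. The geometry's own level yields a barrier in electronic energy above the separated molecules at B3LYP-D3(BJ)/def2-SVP in the gas phase that comes to 5.7 kcal/mol. The single points start with a barrier in electronic energy above the separated molecules at B3LYP/def2-SVP//B3LYP-D3(BJ)/def2-SVP in the gas phase that comes to 15.8 kcal/mol. Next comes a barrier in electronic energy above the separated molecules at PBE0-D3(BJ)/def2-SVP//B3LYP-D3(BJ)/def2-SVP in the gas phase that comes to 4.1 kcal/mol. After it stands a barrier in electronic energy above the separated molecules at ωB97X-D/def2-SVP//B3LYP-D3(BJ)/def2-SVP in the gas phase that comes to 10.3 kcal/mol. The fifth entry is a barrier in electronic energy above the separated molecules at ωB97X-D/def2-TZVP//B3LYP-D3(BJ)/def2-SVP in the gas phase that comes to 13.6 kcal/mol. The series closes with a barrier in electronic energy above the separated molecules at M06-2X/def2-TZVP//B3LYP-D3(BJ)/def2-SVP in the gas phase that comes to 12.9 kcal/mol.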